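`C/[N+:1]([CH2-:8])=[CH:9]/C.Cl[C:6]#[CH:7]`

Start with what stays the same in both reactions. You have the same nitrogen partner, `C/[N+:1]([CH2-:8])=[CH:9]/C`, with its methylene end C8 and its methyl-bearing carbon C9 on either side of N1. It meets an alkyne whose C7 carries a hydrogen. For the chloro member, the reaction as drawn is `C/[N+:1]([CH2-:8])=[CH:9]/C.Cl[C:6]#[CH:7]>>C[N:1]1[CH2:8][C:6](Cl)=[CH:7][C@H:9]1C`. Two bonds form, C8-C6 and C9-C7, and a five-membered ring closes through N1.

What, then, differs? Only the group on C6. In the chloro member you see chlorine there, and in the methylthio member the alkyne is `CS[C:6]#[CH:7]`. Where does this group sit relative to the reacting atoms? Directly on one of them: C6 is an atom that takes on a new bond. Now you can put the open questions. What happens to the barrier? Does the new bond at C6 respond, or the one at C7? What becomes of the charge on C6?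

One word on the energies before you meet any: the setting, unless another is named: electronic energy, ωB97M-V/def2-TZVP//B3LYP-D3(BJ)/def2-SVP, the gas phase, with a barrier measured from the separated molecules. So how do the two barriers compare? In the calculation, going from the chloro member to the methylthio member lowers the barrier in electronic energy above the separated molecules at ωB97M-V/def2-TZVP//B3LYP-D3(BJ)/def2-SVP in the gas phase by 2.7 kcal/mol, from 0.6 kcal/mol to -2.1 kcal/mol.

Now look at each transition state in turn, and keep one convention in mind: by bond order is meant the Wiberg bond order in the IAO basis, by charge the IAO charge, at B3LYP-D3(BJ)/def2-SVP. Begin with the bond that ends on the atom carrying the group, C8-C6. How long is it in each member? C8-C6 at the transition state of the chloro member, 2.51 Å, is shorter than that bond at the transition state of the methylthio member, 2.61 Å. Then turn to the other new bond, C9-C7, which ends on the carbon bearing the hydrogen. C9-C7 at the transition state of the methylthio member, 2.45 Å, is shorter than that bond at the transition state of the chloro member, 2.68 Å.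

Next, set the two bonds side by side inside each member. C9-C7 at the transition state of the chloro member, 2.68 Å, is longer than C8-C6, 2.51 Å, and C8-C6 at the transition state of the methylthio member, 2.61 Å, is longer than C9-C7, 2.45 Å. How far has each bond come in the chloro member? C8-C6 and C9-C7 are about equally far along at the transition state of the chloro member. And where do the two saddle points stand on their paths? The transition state is early in both members.

What about the charge on the atom that carries the group? The charge on C6 at the transition state of the methylthio member, -0.24 e, is more negative than that at the transition state of the chloro member, -0.13 e, while the two members are about the same in the charge on C9, the charge on C8 and the charge on C7, all at the transition state.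

Where does the step end, once you have the ring? The reaction energy in electronic energy between the separate, relaxed molecules of the two sides at ωB97M-V/def2-TZVP//B3LYP-D3(BJ)/def2-SVP in the gas phase for the chloro member, -93.3 kcal/mol, is lower than that for the methylthio member, -87.7 kcal/mol. Now put a second pair of barriers beside the first: the barrier in electronic energy above the separated molecules at B3LYP-D3(BJ)/def2-SVP in the gas phase for the chloro member, -1.8 kcal/mol, is higher than that for the methylthio member, -5.1 kcal/mol.

And the C9-C7 distance at the transition state, does it go along with the barrier?

In this pair the lower barrier in electronic energy above the separated molecules at ωB97M-V/def2-TZVP//B3LYP-D3(BJ)/def2-SVP in the gas phase goes with the shorter C9-C7 distance at the transition state.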